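For `C[NH:5][CH2:6][NH:8][CH3:4]>>[NH:8]=[CH2:6].C[NH:5][CH3:4]`, with C4-N5 to be made and C4-N8 and C6-N5 to be broken, how far apart do two kinds of calculation put the barrier, and what does that say for a next step of its kind?

The class of this step gathers steps that start from one molecule, drawn from a public data set and recomputed alike, in each of which, as here, a carbon-nitrogen bond forms, two carbon-nitrogen bonds break and a carbon-nitrogen single bond becomes a double bond. Membership goes by the changing bonds and by which of them share an atom, not by what else the molecule bears; the largest member has 10 non-hydrogen atoms.

Let us take your bonds one at a time. The reactant is a single neutral open chain of five heavy atoms: a methyl carbon with no label, then N5, C6, N8 and the methyl carbon C4. C6 is a methylene group that bears both nitrogens, and each nitrogen carries one hydrogen. The one bond that forms, C4-N5, joins the methyl carbon C4 to the other nitrogen. C4-N8 breaks, which takes that methyl group off N8. C6-N5 breaks, which cuts the chain between the methylene carbon and N5. C6-N8 rises to a double bond. At the saddle point the reacting atoms C4, N5, C6 and N8 form a ring of four atoms. Two neutral molecules come out: methanimine, with two hydrogens on C6 and one on N8, and dimethylamine, where N5 now bears two methyl groups and one hydrogen.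

Electronic energies in the gas phase, barriers from the minimum at the reactant end of the path; both levels on geometries from B3LYP-D3(BJ)/def2-SVP. 88.1 kcal/mol at B3LYP-D3(BJ)/def2-SVP, 90.0 kcal/mol at ωB97M-V/def2-TZVP: this step's barrier moves by +1.9 kcal/mol between the two. Among the 162 steps of its class computed alike the median move is +0.1 kcal/mol; between -2.4 kcal/mol and +4.5 kcal/mol lie eight of ten: this step lies inside that span. The class's median move is small, +0.1 kcal/mol, so it is the allowance that counts; for a next step of this class computed alike, add the class's median to its barrier at B3LYP-D3(BJ)/def2-SVP and allow 4.4 kcal/mol either way for the barrier at ωB97M-V/def2-TZVP: in the class itself that held for eight of ten or more of the steps. If nothing is added, this step's barrier at B3LYP-D3(BJ)/def2-SVP is 1.9 kcal/mol off the one at ωB97M-V/def2-TZVP; with the median added the sum reads 88.2 kcal/mol and misses by 1.8 kcal/mol: within the allowance. The 162 steps counted include this step.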